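In `C[c:3]1[n:4][n:7](-c2cccc(F)c2)[c:1](=O)[o:8]1>>C[C:3]#[N+:4][N-:7]c1cccc(F)c1.O=[C:1]=[O:8]`, a methyl group sits on C3 and a meta-fluorophenyl group on N7, the nitrogen next to the carbonyl carbon C1; N4, between C3 and N7, bears no substituent, and C1 carries an exocyclic oxygen as a carbonyl group. The reactant is a neutral heterocycle with a ring of five atoms: two carbons, two adjacent nitrogens and one oxygen. Its ring oxygen O8 is bonded to both ring carbons, C3 on one side and C1 on the other, and the two nitrogens complete the ring between them. Two ring bonds break, C3-O8 and N7-C1, and the ring opens into two separate molecules. One is carbon dioxide, built from C1, O8 and the exocyclic oxygen: C1-O8 rises to a double bond, and C1 now bears two double-bonded oxygens and no nitrogen. The other is an open chain of C3, N4 and N7 with new charges: C3-N4 is drawn as a triple bond, N4 bears a formal positive charge and N7 a formal negative charge.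

We have computed 47 reactions of this reaction's class ourselves and counted them into a card (the numbers of one class's reactions, counted together); as drawn, each of them is a loss of carbon dioxide from a 1,3,4-oxadiazol-2(3H)-one to a nitrile imine; these reactions all start from a 3-methyl-1,3,4-oxadiazol-2-one with an aryl or hetaryl group at position 5, a 3-ethyl-1,3,4-oxadiazol-2-one with an aryl or hetaryl group at position 5, or a 5-methyl-1,3,4-oxadiazol-2-one with an aryl or hetaryl group on nitrogen 3. Measured from the minimum at the reactant end of the path, every barrier here is an electronic energy at ωB97M-V/def2-TZVP//B3LYP-D3(BJ)/def2-SVP in the gas phase. Half of the card's barriers lie under 60.2 kcal/mol, half over it; the middle eight tenths reach from 58.5 kcal/mol to 62.3 kcal/mol. The card checks itself: one member is left out and estimated by the median of the rest, and so each in turn; the mean miss is 1.3 kcal/mol, and for 79% of the members the estimate comes within two kcal/mol. The card's estimate for this reaction, made without it, comes to 60.2 kcal/mol. 59.6 kcal/mol is the barrier from this reaction's own calculation. Held against the range that eight in ten of the card's barriers fill, this barrier lies inside it. By 0.6 kcal/mol the estimate is too high: a miss smaller than the card's mean error, 1.3 kcal/mol. At the saddle point, for C3-O8 the card's middle eight tenths run from 2.28 Å to 2.48 Å, the card's estimate is 2.46 Å, the calculated length 2.28 Å; for N7-C1 the card's middle eight tenths run from 1.66 Å to 1.77 Å, the card's estimate is 1.68 Å, the calculated length 1.77 Å.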